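How high is the barrier to turning this amide about its axis? We start at the board with the drawing: `Clc1cccc(-n2nnc([C@H]3CC[CH2:5][N:4]([C:6](=[O:1])[c:3]4scc[cH:7]4)[CH2:2]3)n2)c1` We read a piperidine whose nitrogen N4 carries the carbonyl carbon C6, with O1 on C6 and a thiophene joined through C3. The ring carbon next to C2 bears a tetrazole, and that tetrazole bears a chlorophenyl ring. The moving part is C6-N4. The motion is a turn about the bond from carbon to nitrogen in a tertiary amide. Our numbers come from a single source, and we name it now. The geometries and energies are those of OrbMol v2, which is a neural network potential.

The forecaster, who saw only the drawing and the motion, traced the barrier mainly to the loss of donation from the nitrogen lone pair into the carbonyl. The thiophene on C6 competed for that carbonyl through its own conjugation, and it sat somewhat twisted under pressure from the ring methylene on its side, crowding that destabilised the planar amide a little and eased on rotation. With nothing around the molecule to support its polar ground state, the forecaster placed the barrier below that of a simple dialkyl amide in a polar surrounding. At the saddle the forecaster pictured a pyramidalised nitrogen and a C6-N4 bond stretched toward a single bond between a carbonyl carbon and an amine nitrogen. The end states looked like rotamers differing only in which ring methylene faced the oxygen: C2 lay beside the branched ring carbon bearing the tetrazole, while C5 was unencumbered. The substituent seemed remote and probably equatorial, and the forecaster allowed only a small difference between them. Putting the encumbered C2 beside the small oxygen and the plain C5 beside the bulkier thiophene seemed very slightly favourable, and the forecaster let the end lie marginally lower.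

Now we turn to the calculation. Barriers count from the starting minimum, as gas-phase electronic energy. The path begins with a climb of 14.8 kcal/mol to the saddle point. The barrier comes from a single starting conformer. The guess of 14.5 kcal/mol for the barrier turned out 0.3 kcal/mol too low. The potential imitates ωB97M-V/def2-TZVPD. The second minimum sits 3.3 kcal/mol above the first, which leaves a return barrier of 11.5 kcal/mol. The forecast of -0.2 kcal/mol for the end minus the start proved 3.5 kcal/mol too low.

Now we follow the atoms. C5 and C2 trade places: C5 is on the side of O1 in the form it leaves, C2 in the form it reaches. In the form it leaves the torsion angle O1-C6-N4-C5 is about 0°, at the transition state 69°, in the form it reaches about 160°. At the transition state the dihedral angle O1-C6-N4-C2 comes to -63°; it is about -150° in the form it leaves and about 0° in the form it reaches. At the saddle point both groups on N4 lean toward O1, one on each face of the carbonyl plane. The sum of the three bond angles at N4 reads about 340° at the saddle, against 354° in the form it leaves and 358° in the form it reaches. In the form it leaves C6-N4 is 1.37 Å, at the saddle point 1.44 Å, in the form it reaches 1.37 Å. The forecast of 1.45 Å for the axis at the saddle point proved 0.01 Å too long. The group joined through C6-C3 turns as well: the tilt about C6-C3, counted from flat, is about 30° in the form it leaves, about 0° at the saddle point and about 45° in the form it reaches. C6-C3 runs from 1.49 Å through 1.47 Å at the saddle point to 1.49 Å. Just one of the two paths over the top was followed.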